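`F[C:1](=[CH2:5])[CH:3]=[O:6].CO[C:4](OC)=[CH2:2]`

Which bonds have to be made and broken, C5-C4 and O6-C2 among them, in `F[C:1](=[CH2:5])[CH:3]=[O:6].CO[C:4](OC)=[CH2:2]>>CO[C:4]1(OC)[CH2:5][C:1](F)=[CH:3][O:6][CH2:2]1`?

The step drawn here, read from left to right, is a hetero-Diels-Alder reaction of a heterodiene with an alkene.

Which molecule brings which atoms? The heterodiene `[CH2:5]=[C:1](F)[CH:3]=[O:6]` brings the chain of C5, C1, C3 and O6: the methylene end C5 is doubly bonded to C1, C1 is singly bonded to the aldehyde carbon C3, and C3 is doubly bonded to O6. The alkene `[CH2:2]=[C:4](OC)OC` brings C4 and C2, joined by a double bond.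

What sits at the reacting atoms? C1 bears the fluorine and C3 bears one hydrogen. C4 bears two methoxy groups. C2 and C5 each bear two hydrogens.

What happens to the bonds? C5-C4 forms and O6-C2 forms, and no bond breaks outright. C5-C1, C3-O6 and C4-C2 each drop to a single bond, while C1-C3 rises to a double bond.

What is new in the product `CO[C:4]1(OC)[CH2:2][O:6][CH:3]=[C:1](F)[CH2:5]1`? The two new bonds close a six-membered ring of five carbons and one oxygen. O6 is now an ether oxygen between C3 and C2, and C4 is a ring carbon.

B3LYP-D3(BJ)/def2-SVP, gas phase, for energies, geometries and harmonic frequencies alike; in this class two molecules meet at the saddle point, and both barriers count from the separated molecules.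

The zero-point energy is the vibrational energy left at absolute zero; the saddle point's share less the starting point's is added to the electronic barrier.

A correction of +1.6 kcal/mol leads from this step's barrier of 29.1 kcal/mol in electronic energy to 30.7 kcal/mol with zero-point energy.

Four in five of 153 counted steps of the class show a correction from +1.4 kcal/mol to +2.0 kcal/mol, median +1.7 kcal/mol; this step's correction lies inside that range.

To estimate a further step of this class, add 1.7 kcal/mol to its electronic barrier and expect to be within 0.3 kcal/mol, as for at least four in five counted steps.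

Tried on this step: 29.1 kcal/mol and 1.7 kcal/mol add up to 30.8 kcal/mol; the calculation gives 30.7 kcal/mol: 0.1 kcal/mol off, inside the margin. This step's electronic barrier is better taken from ωB97M-V/def2-TZVP, which on the same geometries gives 38.0 kcal/mol.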